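Start with the bonds to be made and broken, and take the reaction as drawn: `[CH:2]#[N+:7][O-:9].CC(C)OC(=O)[CH:5]=[CH2:6]>>CC(C)OC(=O)[C@H:5]1[CH:2]=[N:7][O:9][CH2:6]1`. Which bonds have to be made? Two: C2-C5 and O9-C6 form. And which have to break? None outright; go through the drawing atom by atom and you will see it. What changes instead is the order of two drawn bonds: C2-N7 drops to a double bond, and C5-C6 drops to a single bond.

Now look at the two molecules. One is the parent nitrile oxide: C2 carries one hydrogen and a triple bond to N7, N7 carries a formal positive charge, and O9 carries a formal negative charge. The other is isopropyl acrylate: the ester group stands on C5, which also carries one hydrogen, and C6 is the methylene end of the double bond. Which atoms meet? The chain C2, N7, O9 has two ends, and the double bond has two ends, so each end gets a partner. The drawing pairs the carbon end of the nitrile oxide with the carbon that bears the ester group, and the oxygen end with the methylene end.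

Count the bonds at each atom and the bookkeeping closes. C2 gives up one of its three bonds to N7 and gains one to C5. C5 and C6 each give up one bond between them, and each gains a new partner, C2 and O9 respectively. What does the product look like? Walk round from C5: you pass C2, N7, O9 and C6 and arrive back at C5, five ring atoms in all. The formal charges are gone, and C5 is now a stereocentre, drawn with one configuration.

And the transition state? In the calculation, the reacting atoms form a ring of five atoms at the saddle point, and the ester carbonyl group is s-trans to the reacting C5-C6 double bond. Both new bonds, C2-C5 and O9-C6, belong to this one step. How high is that saddle point?

Energies are electronic, at B3LYP-D3(BJ)/def2-SVP; the barrier is counted from the complex of the two partners; each number in a solvent rests on single points at the gas-phase geometries and is set against the gas phase; 0.5 kcal/mol or less counts as about the same. The calculation finds a barrier of 15.0 kcal/mol in the gas phase for this step. The conductor-like model lowers the barrier by 0.3 kcal/mol in acetonitrile and lowers it by 0.2 kcal/mol in toluene: both count as about the same as in the gas phase. SMD lowers the barrier by 0.8 kcal/mol in acetonitrile and lowers it by 0.5 kcal/mol in toluene: the second counts as about the same as in the gas phase. The ester group stands on C5 in the reactant and in the product as drawn. The conductor-like model and SMD lie within 0.5 kcal/mol of each other in the barrier, for each solvent. The charges are IAO charges. The labelled atoms are C2, N7 and O9 of the nitrile oxide and C5 and C6 of the acrylate double bond, and at them C2-C5 and O9-C6 form, C2-N7 drops to a double bond and C5-C6 drops to a single bond. At the transition state the labelled atoms bear 0.21 e less charge, signs aside, than at the reactant end of the path. Take 100 steps computed alike whose labelled atoms bear over 0.10 e less charge, signs aside, at the transition state: acetonitrile in the conductor-like model lowers the barrier in 31 of them, leaves it about the same in 36 and raises it in 33; this step is among the 36 with about the same barrier; in SMD acetonitrile lowers this step's barrier.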